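`COC[C:7]1=[CH:4][CH:1]=[CH:5][C@H:3]1[SiH3:9]>>COC[C@:7]1([SiH3:9])[CH:4]=[CH:1][CH:5]=[CH:3]1`

`CO[C:7]1=[CH:4][CH:1]=[CH:5][C@@H:3]1[SiH3:9]>>CO[C@@:7]1([SiH3:9])[CH:4]=[CH:1][CH:5]=[CH:3]1`

As drawn, from left to right, either reaction is a [1,5]-sigmatropic shift of a silyl group around a cyclopentadiene ring.

The single change between the two structures lies in the group on C7: the methoxymethyl member carries a methoxymethyl group there, joined through its methylene carbon, and the methoxy member carries a methoxy group, joined through its oxygen. Each reactant is a cyclopentadiene whose five-membered ring runs C7, C4, C1, C5, C3, with double bonds at C7-C4 and C1-C5 and a silyl group on the saturated ring carbon C3, which also bears one hydrogen. In both reactions the Si9-C3 bond breaks and the Si9-C7 bond forms. C7-C4 and C1-C5 drop to single bonds, and C3-C5 and C4-C1 rise to double bonds. The varied group thus sits on a reacting atom: the carbon that receives the new bond to silicon, adjacent to the carbon whose bond to silicon breaks. Each product is a cyclopentadiene with C7 as its saturated ring carbon, carrying both the silyl group and the varied group.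

Gaps of 1.0 kcal/mol or less are left uncalled; a barrier means, for both members, the height above the reactant at its lowest located minimum; both kinds of energy rest on the geometries computed at B3LYP-D3(BJ)/def2-SVP, and the harmonic frequencies are computed there too; the level and the medium stay the same throughout: B3LYP-D3(BJ)/def2-SVP, in the gas phase; the free energies are for 298.15 K, each molecule taken as an ideal gas at 1 atm. The barriers in electronic energy are 13.9 kcal/mol for the methoxymethyl member and 20.9 kcal/mol for the methoxy member; between the two lies a gap of 7.0 kcal/mol, the methoxymethyl member being the lower. In free energy, the methoxymethyl member has a barrier of 14.0 kcal/mol and the methoxy member one of 21.2 kcal/mol; between the two lies a gap of 7.2 kcal/mol, the methoxymethyl member being the lower. The change from electronic energy to free energy moves the methoxymethyl member's barrier by +0.1 kcal/mol and the methoxy member's by +0.3 kcal/mol; the gap between the two, counted as the methoxy member's barrier less the methoxymethyl member's, changes from +7.0 kcal/mol to +7.2 kcal/mol, by 0.2 kcal/mol. Among 132 counted pairs that 107 reactions of the class form, a gap moves by 0.3 kcal/mol in the median where a barrier moves by 0.5 kcal/mol (sizes alone), and by 0.6 kcal/mol or less in eight pairs of ten; counted over the 98 pairs whose gap is called in electronic energy: the same order in free energy in 93, the other order in none, too close to call in 5; this pair is among those counted. Should a further pair of this class come up, the gap in electronic energy stands for the gap in free energy, give or take 0.6 kcal/mol in eight cases of ten; the barriers themselves move somewhat further: 0.5 kcal/mol in the median against 0.3 kcal/mol, less than twice as far; how true the harmonic treatment is lies outside these numbers. Here the gap moves by 0.2 kcal/mol and so lies within the 0.6 kcal/mol that eight of ten keep; the pair's order holds: the methoxymethyl member has the lower barrier in electronic energy and in free energy.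

How often such an estimate holds was counted on some computed cases of the class; for further cases it may hold less often.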